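The reaction `C[Se][C@H]1C[C@@H:5]2[CH:4]=[CH:7][C@H:8]1[N:3]=[N:9]2>>C[Se][C@H]1C[CH:5]=[CH:4][CH:7]=[CH:8]1.[N:9]#[N:3]` has to break C5-N9 and N3-C8, and it makes no bond between atoms that were apart in the reactant. The reactant is built on a six-membered carbon ring, and one carbon of that ring bears a selenium atom carrying a methyl group. Two nitrogen atoms, N3 and N9, doubly bonded to each other, link C8 to C5 across this carbon ring. On one side of the ring, C5 and C8 are connected through C4 and C7, the two carbons of the alkene. On the other side, the selenium-bearing carbon is bonded directly to C8, and a methylene group stands between that carbon and C5. C5 and C8 each carry one hydrogen. The two nitrogens leave as dinitrogen, in which N9-N3 is a triple bond. In the carbon ring, C7-C4 drops to a single bond, while C5-C4 and C8-C7 each rise to a double bond. The new ring has two double bonds joined through C7-C4, and C5 and C8 are now alkene carbons that bear no nitrogen. For this reaction's class there is a card (a summary in numbers, counted over reactions of one class), made from 37 reactions that we computed ourselves; as drawn, each is a retro-Diels-Alder loss of dinitrogen from the bridged adduct of an azine and an alkene or allene; all of them start from the adduct of 3-methyl-1,2,4,5-tetrazine, pyridazine or a 1,2,4-triazine, and ethene, a monosubstituted alkene, an (E)-1,2-disubstituted alkene, a 1,1-disubstituted alkene or a cyclopropene; their size: 9 to 12 non-hydrogen atoms in all. A barrier counts from the minimum at the reactant end of the path; all energies are electronic, at ωB97M-V/def2-TZVP//B3LYP-D3(BJ)/def2-SVP in the gas phase. The card's barriers: median 10.0 kcal/mol; eight in ten from 8.8 kcal/mol to 11.4 kcal/mol. For a member left out, the estimate by the others' median lies 0.8 kcal/mol from its calculated barrier on the mean; it comes within two kcal/mol for 92% of the members. This reaction's own estimate, made without it, is 10.0 kcal/mol. This reaction's barrier from the calculation itself is 9.7 kcal/mol. Among the card's barriers this one lies inside the span that holds eight of ten. The estimate came out 0.3 kcal/mol too high, a miss smaller than the card's mean error of 0.8 kcal/mol. The card tells the two breaking bonds by their length: in each of its reactions the shorter one and the longer one; at the saddle point, eight of ten of the card's reactions show one breaking bond at 1.79 Å to 1.82 Å (C5-N9, set beside the card's shorter ones; the two are equally long here); estimate 1.81 Å, calculation 1.82 Å; eight of ten of the card's reactions show the other breaking bond at 1.81 Å to 1.84 Å (N3-C8, set beside the card's longer ones); estimate 1.83 Å, calculation 1.82 Å.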